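`C[Se@@:4](=[O:3])[CH2:9][CH2:1]c1ccc(C#N)cc1>>C[Se:4][OH:3].N#Cc1ccc([CH:1]=[CH2:9])cc1`

`CC(=O)N[CH2:1][CH2:9][Se@@:4](C)=[O:3]>>CC(=O)N[CH:1]=[CH2:9].C[Se:4][OH:3]`

The two reactions drawn here belong to one class: read from left to right, each is a selenoxide syn elimination.

The single change between the two structures is the group on C1: the 4-cyanophenyl member carries a benzene ring there, with a cyano group para to C1, and the acetamido member carries an acetamido group, joined to C1 through its nitrogen atom. Each molecule is a selenoxide. Se4 bears a methyl group, the oxygen atom O3 and a two-carbon chain that runs from C9, a methylene carbon bonded to Se4, to C1, which carries the hydrogen atom H1. In both members one drawn bond forms and two break: H1-O3 forms, H1-C1 breaks and C9-Se4 breaks, while C1-C9 rises to a double bond and Se4-O3 drops to a single bond. The varied group stands directly on C1, an atom that loses its bond to H1, and one carbon atom, C9, separates C1 from Se4. Each reaction gives two products: an alkene with its double bond between C1 and C9, which carries the varied group on C1, and a small molecule in which Se4 keeps its methyl group and stays bonded to O3, with the former H1 now on O3.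

Two barriers that lie 1.0 kcal/mol or less apart count as too close to call; both kinds of energy are computed on one set of geometries, optimised at B3LYP-D3(BJ)/def2-SVP, with the harmonic frequencies from there; the level and the medium stay the same throughout: B3LYP-D3(BJ)/def2-SVP, in the gas phase; for either member a barrier is the height above the reactant at its lowest located minimum; for the free energies every molecule counts as an ideal gas at 1 atm and 298.15 K.

In electronic energy the calculation gives 18.2 kcal/mol for the 4-cyanophenyl member and 22.0 kcal/mol for the acetamido member; between the two lies a gap of 3.8 kcal/mol, the 4-cyanophenyl member being the lower.

In free energy one finds a barrier of 14.0 kcal/mol for the 4-cyanophenyl member and of 18.0 kcal/mol for the acetamido member, a gap of 4.0 kcal/mol with the 4-cyanophenyl member as the lower.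

The change from electronic energy to free energy moves the 4-cyanophenyl member's barrier by -4.2 kcal/mol and the acetamido member's by -4.0 kcal/mol; taken as the acetamido member's barrier less the 4-cyanophenyl member's, the gap is +3.8 kcal/mol in electronic energy and +4.0 kcal/mol in free energy, a move of 0.2 kcal/mol.

Across 76 counted pairs of 74 reactions in this class, the median size of a barrier's move is 3.9 kcal/mol, that of a gap's move 0.4 kcal/mol; 0.9 kcal/mol or less is the move of eight gaps in ten; of the 50 pairs with a called gap in electronic energy the order is the same in free energy for 40, the other way round for 1 and too close to call for 9; the class's count takes in this pair too.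

For a further pair of this class, the gap in electronic energy carries over to free energy as it is, within 0.9 kcal/mol in eight cases of ten; against a gap's 0.4 kcal/mol, a barrier's own median move is 3.9 kcal/mol: twice as much or more; these numbers are on the change of the kind of energy alone, not on how true the harmonic treatment is.

This pair's own move of the gap, 0.2 kcal/mol, lies within the 0.9 kcal/mol that covers eight cases of ten; and the order stands: the lower barrier is the 4-cyanophenyl member's in electronic energy and in free energy.

How often such an estimate holds was counted on some computed cases of the class; for further cases it may hold less often.

Outside that comparison, on the same geometries, the more reliable ωB97M-V/def2-TZVP gives electronic barriers of 23.6 kcal/mol for the 4-cyanophenyl member and 30.0 kcal/mol for the acetamido member.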